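Study notes on one step, forecast before calculation. The forecaster could see the structures, the bonds that change, the level and the medium, but it could see no number from the calculation. The drawing in front of it was `CC(C)c1ccc(-c2cc(n[c:3]([Cl:9])c2C#N)-c2ccc3c(CCCC3)c2)cc1.[n-:6]1cccc1>>[n:6]1(cccc1)-[c:3]1c(C#N)c(cc(-c2cc3CCCCc3cc2)n1)-c1ccc(C(C)C)cc1.[Cl-:9]`. The step is an attack of an anion at a halogen-bearing aromatic carbon.

Reading the drawing myself: in the substrate Cl9 sits on C3, and N6 is the pyrrolide nitrogen with the formal negative charge. C3-N6 forms and C3-Cl9 breaks.

The forecaster reasoned that C3 was strongly activated by the ring nitrogen and the cyano-bearing carbon beside it. It expected negative charge entering the ring to spread onto the ring nitrogen and into the cyano group. The forecaster judged pyrrolide a fairly weak nucleophile, since its charge was spread over its ring. It reasoned that pyrrolide was a stronger base than chloride. The forecaster expected a transition state moderately early with respect to chloride loss, with C3-Cl9 stretched from its length in the substrate. The forecaster reasoned that the weak nucleophile needed the new bond well developed before charge moved into the ring. It expected C3-N6 to be long compared with its length in the product. The forecaster reasoned that the anion and the substrate would attract each other before reaction, and it reasoned that part of that attraction would have to be given up at the saddle point.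

Now the calculation. The neural network potential OrbMol v2 supplied both energies and geometries. Counting starts at the complex of both partners, with gas-phase free energy (low modes after Grimme, 298 K, 1 atm).

In the calculation the climb comes out as a 9.2 kcal/mol barrier. The blind guess of 11.0 kcal/mol for the barrier ended up 1.8 kcal/mol too high. The step as a whole comes with a -34.1 kcal/mol reaction energy, between the minima at either end, with the products together as one complex. The barrier is counted from one arrangement and conformer of the partners, and a lower one may exist.

Next, the two bonds. GFN2-xTB gave the Wiberg bond orders and the charges. The saddle point carries C3-N6 with a bond order of 0.33 in the transition structure and C3-Cl9 with a bond order of 0.94.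

Turning to the nitrogen side, the product has a C3-N6 length of 1.40 Å at the path's end, and the saddle point has C3-N6 of length 2.10 Å at the saddle point. The forecast of 1.85 Å for C3-N6 was 0.25 Å too short.

On the chlorine side, the reactant has C3-Cl9 at 1.74 Å at the path's reactant end, and the saddle point has C3-Cl9 of length 1.76 Å in the transition state. The guess of 1.97 Å for C3-Cl9 turned out 0.21 Å too long. The potential was trained to match ωB97M-V/def2-TZVPD. The energy of the saddle point was lowered by three tenths of a kcal/mol, to agree with DFT on like steps.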